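`C[S@:5]([CH2:9][CH:7]=[CH2:6])=[N:8]C(=O)c1ccccc1`

Let me look at the atoms. S5 carries a methyl group, an allyl chain through C9, and a double bond to N8. N8 carries a benzoyl group. Along the chain, C9 is joined to C7, and C7 is double-bonded to the terminal carbon C6. The reaction as drawn is `C[S@:5]([CH2:9][CH:7]=[CH2:6])=[N:8]C(=O)c1ccccc1>>C[S:5][N:8](C(=O)c1ccccc1)[CH2:6][CH:7]=[CH2:9]`.

As drawn, from left to right, this step is a [2,3] rearrangement of an allyl sulfilimine to an N-allyl sulfenamide.

Now I read off the changes. C6-N8 forms. C9-S5 breaks. C6-C7 drops to a single bond. C7-C9 rises to a double bond. S5-N8 drops to a single bond. On the product side, N8 carries the benzoyl group, the sulfur with its methyl group, and the allyl chain through C6. So the chain has moved its point of attachment from C9 on sulfur to C6 on nitrogen.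

The saddle point and the minima on both sides were optimised at B3LYP-D3(BJ)/def2-SVP. Every other level here is a single point on those geometries. I have three questions. Which way does each level shift the barrier, and by how much? How high is the barrier at each level? What reaction energy does each level assign to the step?

I need the convention in place now: energies are given in electronic energy at B3LYP-D3(BJ)/def2-SVP in the gas phase, unless something else is named, and a barrier is counted from the reactant at its lowest located minimum.

Shifts come next, and I take them one functional after another, one basis set after another. I begin by keeping the basis set, and there set against B3LYP-D3(BJ)/def2-SVP, B3LYP/def2-SVP//B3LYP-D3(BJ)/def2-SVP raises the barrier, counted from the reactant at its lowest located minimum, by 3.1 kcal/mol, both in electronic energy in the gas phase. Now I change the basis set alone, and set against B3LYP-D3(BJ)/def2-SVP, B3LYP-D3(BJ)/def2-TZVP//B3LYP-D3(BJ)/def2-SVP raises the barrier, counted from the reactant at its lowest located minimum, by 3.7 kcal/mol, both in electronic energy in the gas phase.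

Now I turn to the second functional, which comes with two basis sets. On the first of the two, set against B3LYP-D3(BJ)/def2-SVP, M06-2X/6-31G(d)//B3LYP-D3(BJ)/def2-SVP raises the barrier, counted from the reactant at its lowest located minimum, by 6.5 kcal/mol, both in electronic energy in the gas phase. On the second, set against B3LYP-D3(BJ)/def2-SVP, M06-2X/6-311+G(d,p)//B3LYP-D3(BJ)/def2-SVP raises the barrier, counted from the reactant at its lowest located minimum, by 6.4 kcal/mol, both in electronic energy in the gas phase.

With the shifts settled, I go to the barriers themselves, in the same order. The calculation starts from a 13.9 kcal/mol barrier in electronic energy above the reactant at its lowest located minimum at B3LYP-D3(BJ)/def2-SVP in the gas phase. Then comes a 17.0 kcal/mol barrier in electronic energy above the reactant at its lowest located minimum at B3LYP/def2-SVP//B3LYP-D3(BJ)/def2-SVP in the gas phase. The step next carries a 17.6 kcal/mol barrier in electronic energy above the reactant at its lowest located minimum at B3LYP-D3(BJ)/def2-TZVP//B3LYP-D3(BJ)/def2-SVP in the gas phase. The second functional brings a 20.4 kcal/mol barrier in electronic energy above the reactant at its lowest located minimum at M06-2X/6-31G(d)//B3LYP-D3(BJ)/def2-SVP in the gas phase. Its other basis set brings a 20.3 kcal/mol barrier in electronic energy above the reactant at its lowest located minimum at M06-2X/6-311+G(d,p)//B3LYP-D3(BJ)/def2-SVP in the gas phase.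

One question remains, and it concerns the two ends of the step. I keep the same order here too. The calculation assigns the step a reaction energy in electronic energy between the separate, relaxed molecules of the two sides at B3LYP-D3(BJ)/def2-SVP in the gas phase that comes to -21.8 kcal/mol. Then comes a reaction energy in electronic energy between the separate, relaxed molecules of the two sides at B3LYP/def2-SVP//B3LYP-D3(BJ)/def2-SVP in the gas phase that comes to -21.0 kcal/mol. Next stands a reaction energy in electronic energy between the separate, relaxed molecules of the two sides at B3LYP-D3(BJ)/def2-TZVP//B3LYP-D3(BJ)/def2-SVP in the gas phase that comes to -13.7 kcal/mol. The second functional brings a reaction energy in electronic energy between the separate, relaxed molecules of the two sides at M06-2X/6-31G(d)//B3LYP-D3(BJ)/def2-SVP in the gas phase that comes to -20.7 kcal/mol. Its other basis set brings a reaction energy in electronic energy between the separate, relaxed molecules of the two sides at M06-2X/6-311+G(d,p)//B3LYP-D3(BJ)/def2-SVP in the gas phase that comes to -19.8 kcal/mol.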